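`COc1ccc([C:3]#[N+:4][N-:6]/[CH:9]=[CH:8]/C)cc1`

A para-methoxyphenyl group sits on C3 and a methyl group on C8 in the step drawn as `COc1ccc([C:3]#[N+:4][N-:6]/[CH:9]=[CH:8]/C)cc1>>COc1ccc([C:3]2=[N:4][N:6]=[CH:9][C@@H:8]2C)cc1`. C3 starts in a triple bond to N4, which carries the positive formal charge, while N6 carries the negative one and bears the propenyl chain through C9. The atoms C3, N4, N6, C9 and C8 stand in a row, and the new bond C3-C8 forms between the ends of that row. In the same step C3-N4 drops to a double bond, N6-C9 rises to a double bond and C9-C8 drops to a single bond. The product is drawn with a five-membered ring that holds two adjacent nitrogen atoms.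

As drawn, from left to right, this step is a 1,5-electrocyclisation of an N-vinyl nitrile imine.

How high is the climb to the saddle point, and which of the several numbers that can be quoted for it is meant by "the barrier"? How far does that number move with the kind of energy, with the method applied to the same geometries, and with the medium?

Unless something else is named, barriers are counted from the minimum at the reactant end of the path and given in electronic energy, in the gas phase, at ωB97M-V/def2-TZVP//B3LYP-D3(BJ)/def2-SVP. The calculation finds a barrier of 12.4 kcal/mol in electronic energy above the minimum at the reactant end of the path at ωB97M-V/def2-TZVP//B3LYP-D3(BJ)/def2-SVP in the gas phase. The zero-point correction brings a barrier of 11.7 kcal/mol in electronic energy with zero-point energy above the minimum at the reactant end of the path at ωB97M-V/def2-TZVP//B3LYP-D3(BJ)/def2-SVP in the gas phase. Enthalpy brings a barrier of 11.1 kcal/mol in enthalpy above the minimum at the reactant end of the path at ωB97M-V/def2-TZVP//B3LYP-D3(BJ)/def2-SVP in the gas phase. The harmonic free energy gives a barrier of 13.3 kcal/mol in free energy (harmonic, 1 atm) above the minimum at the reactant end of the path at ωB97M-V/def2-TZVP//B3LYP-D3(BJ)/def2-SVP in the gas phase. A change of standard state gives a barrier of 13.3 kcal/mol in free energy (harmonic, 1 M) above the minimum at the reactant end of the path at ωB97M-V/def2-TZVP//B3LYP-D3(BJ)/def2-SVP in the gas phase.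

The treatment of low modes after Grimme gives each vibration an entropy between that of a harmonic oscillator and that of a free rotor, closer to the rotor the softer the vibration, while zero-point energy and enthalpy stay harmonic. Those low modes give a barrier of 12.7 kcal/mol in free energy (low modes after Grimme, 1 atm) above the minimum at the reactant end of the path at ωB97M-V/def2-TZVP//B3LYP-D3(BJ)/def2-SVP in the gas phase. With the standard state changed, the calculation has a barrier of 12.7 kcal/mol in free energy (low modes after Grimme, 1 M) above the minimum at the reactant end of the path at ωB97M-V/def2-TZVP//B3LYP-D3(BJ)/def2-SVP in the gas phase.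

With the geometries held fixed, one set of structures, the saddle point and the minima on both sides as optimised at B3LYP-D3(BJ)/def2-SVP, gives a barrier in electronic energy above the minimum at the reactant end of the path in the gas phase of 16.1 kcal/mol at B3LYP-D3(BJ)/def2-SVP, 13.5 kcal/mol at B3LYP-D3(BJ)/6-31G(d), 14.9 kcal/mol at B3LYP-D3(BJ)/def2-TZVP, 16.0 kcal/mol at ωB97X-D/def2-SVP and 12.4 kcal/mol at ωB97M-V/def2-TZVP. Set against the level of the geometry, from B3LYP-D3(BJ)/def2-SVP to B3LYP-D3(BJ)/6-31G(d)//B3LYP-D3(BJ)/def2-SVP the barrier, counted from the minimum at the reactant end of the path, falls by 2.6 kcal/mol; both barriers are in electronic energy in the gas phase. On the same comparison, from B3LYP-D3(BJ)/def2-SVP to B3LYP-D3(BJ)/def2-TZVP//B3LYP-D3(BJ)/def2-SVP the barrier, counted from the minimum at the reactant end of the path, falls by 1.2 kcal/mol; both barriers are in electronic energy in the gas phase. The remaining pair reads as follows in the same terms: from B3LYP-D3(BJ)/def2-SVP to ωB97X-D/def2-SVP//B3LYP-D3(BJ)/def2-SVP the barrier, counted from the minimum at the reactant end of the path, moves by 0.1 kcal/mol: the two values count as about the same; both barriers are in electronic energy in the gas phase.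

The medium comes last, through two continuum models of each of two solvents. Going from the gas phase to a conductor-like polarizable continuum model of acetonitrile at B3LYP-D3(BJ)/def2-SVP, in electronic energy, lowers the barrier, counted from the minimum at the reactant end of the path, by 1.8 kcal/mol. Going from the gas phase to the SMD (solvation model based on density) continuum model of acetonitrile at B3LYP-D3(BJ)/def2-SVP, in electronic energy, lowers the barrier, counted from the minimum at the reactant end of the path, by 1.5 kcal/mol. Going from the gas phase to a conductor-like polarizable continuum model of toluene at B3LYP-D3(BJ)/def2-SVP, in electronic energy, moves the barrier, counted from the minimum at the reactant end of the path, by 0.9 kcal/mol: the two values count as about the same. Going from the gas phase to the SMD (solvation model based on density) continuum model of toluene at B3LYP-D3(BJ)/def2-SVP, in electronic energy, moves the barrier, counted from the minimum at the reactant end of the path, by 0.1 kcal/mol: the two values count as about the same.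

The step ends with a reaction energy that comes to -36.8 kcal/mol in electronic energy between the minima at the two ends of the path at B3LYP-D3(BJ)/def2-SVP in the gas phase. The calculation returns a reaction energy that comes to -48.6 kcal/mol in electronic energy between the minima at the two ends of the path at ωB97M-V/def2-TZVP//B3LYP-D3(BJ)/def2-SVP in the gas phase.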